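`C[Si](C)(C)O[C:5](=[CH2:4])[CH2:8][N:7]=[N+:2]=[N-:6]`

A trimethylsilyl group sits on the oxygen attached to C5, and C5 is the middle carbon of a three-carbon chain. One end of that chain, C4, is a bare methylene joined to C5 by a double bond. The other end, C8, is a methylene that carries the azide group through N7, with N2 in the middle of the azide and N6 at its end. The whole change is drawn as `C[Si](C)(C)O[C:5](=[CH2:4])[CH2:8][N:7]=[N+:2]=[N-:6]>>C[Si](C)(C)O[C:5]([CH2:4][N:6]=[N+:2]=[N-:7])=[CH2:8]`. Reading the two sides, N7-C8 breaks and N6-C4 forms, while C8-C5 rises to a double bond and C5-C4 drops to a single bond. The step drawn here, read from left to right, is a [3,3]-sigmatropic shift of an allylic azide (Winstein rearrangement). The molecules on the two sides of this step are the same, though atoms have changed places: the step is degenerate.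

How high is the barrier to this shift? And how much does that number depend on the level used to work it out? The saddle point and the minima on both sides were optimised at B3LYP-D3(BJ)/def2-SVP, and every other level here is a single point on those geometries. The level is B3LYP-D3(BJ)/def2-SVP in the gas phase, the energies are given in electronic energy and a barrier is counted from the reactant at its lowest located minimum, unless something else is named. The calculation finds a barrier of 27.1 kcal/mol above the reactant at its lowest located minimum, in electronic energy at B3LYP-D3(BJ)/def2-SVP in the gas phase.

Staying with the same geometries, the next level gives a barrier of 29.1 kcal/mol above the reactant at its lowest located minimum, in electronic energy at B3LYP/def2-SVP//B3LYP-D3(BJ)/def2-SVP in the gas phase. With the basis set swapped, the figure is a barrier of 23.5 kcal/mol above the reactant at its lowest located minimum, in electronic energy at B3LYP-D3(BJ)/6-31G(d)//B3LYP-D3(BJ)/def2-SVP in the gas phase. Next comes a barrier of 30.2 kcal/mol above the reactant at its lowest located minimum, in electronic energy at M06-2X/6-311+G(d,p)//B3LYP-D3(BJ)/def2-SVP in the gas phase. The final pair of levels opens with a barrier of 33.0 kcal/mol above the reactant at its lowest located minimum, in electronic energy at ωB97X-D/def2-SVP//B3LYP-D3(BJ)/def2-SVP in the gas phase. That pair closes with a barrier of 31.0 kcal/mol above the reactant at its lowest located minimum, in electronic energy at ωB97X-D/def2-TZVP//B3LYP-D3(BJ)/def2-SVP in the gas phase.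

Now the reaction energies. The level of the geometries gives a 0.0 kcal/mol reaction energy between the reactant and the product, each at its lowest located minimum, in electronic energy at B3LYP-D3(BJ)/def2-SVP in the gas phase. As a second check there is a 0.0 kcal/mol reaction energy between the reactant and the product, each at its lowest located minimum, in electronic energy at M06-2X/6-311+G(d,p)//B3LYP-D3(BJ)/def2-SVP in the gas phase. A third entry is a 0.0 kcal/mol reaction energy between the reactant and the product, each at its lowest located minimum, in electronic energy at ωB97X-D/def2-TZVP//B3LYP-D3(BJ)/def2-SVP in the gas phase.

How large is each shift from the level of the geometries? Taking the levels in the same order, from B3LYP-D3(BJ)/def2-SVP to B3LYP/def2-SVP//B3LYP-D3(BJ)/def2-SVP the barrier, counted from the reactant at its lowest located minimum, rises by 2.0 kcal/mol; both barriers are in electronic energy in the gas phase. Next, from B3LYP-D3(BJ)/def2-SVP to B3LYP-D3(BJ)/6-31G(d)//B3LYP-D3(BJ)/def2-SVP the barrier, counted from the reactant at its lowest located minimum, falls by 3.6 kcal/mol; both barriers are in electronic energy in the gas phase. On the same reckoning, from B3LYP-D3(BJ)/def2-SVP to M06-2X/6-311+G(d,p)//B3LYP-D3(BJ)/def2-SVP the barrier, counted from the reactant at its lowest located minimum, rises by 3.1 kcal/mol; both barriers are in electronic energy in the gas phase. For the final pair, from B3LYP-D3(BJ)/def2-SVP to ωB97X-D/def2-SVP//B3LYP-D3(BJ)/def2-SVP the barrier, counted from the reactant at its lowest located minimum, rises by 5.9 kcal/mol; both barriers are in electronic energy in the gas phase. Closing that pair, from B3LYP-D3(BJ)/def2-SVP to ωB97X-D/def2-TZVP//B3LYP-D3(BJ)/def2-SVP the barrier, counted from the reactant at its lowest located minimum, rises by 3.9 kcal/mol; both barriers are in electronic energy in the gas phase.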